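What happens to the atoms in `C[B@H-:8](c1ccc(F)cc1)[N+:2](C)=[CH2:6]>>C[B:8](c1ccc(F)cc1)[N:2](C)[CH3:6]`, and what does the step cost?

Begin with the bonds to be made and broken: H8-C6 forms and B8-H8 breaks. The step drawn here, read from left to right, is a hydride shift from boron to carbon in the Lewis adduct of a borane and an imine. The step starts from the Lewis adduct of the borane and the imine, and the B-N bond stays; the saddle point and the path are computed here for that adduct alone, in the gas phase.

Now read the structure on the left. B8 carries H8, a methyl group, a fluorophenyl ring and N2, and the drawing gives it a formal negative charge. N2 carries a methyl group and the double bond to C6, a methylene end, and the drawing gives N2 a formal positive charge. On the right, C6 is a methyl group, C6-N2 drops to a single bond, and both formal charges are gone. B8 and C6 are both bonded to N2, so H8 has to move between two neighbours of N2. That leaves three questions to hold on to: how far apart are the atoms at the saddle point, how far has each bond changed there, and what charge does H8 carry on the way?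

Take the geometry. The optimised saddle point has 1.87 Å for H8-C6 and 1.27 Å for B8-H8 at the transition state, and the reactant has a B8-H8 distance of 1.23 Å at the reactant end of the path. The saddle point also has a single imaginary frequency of 341i cm-1; of the stretching of the two forming and breaking bonds in the imaginary mode, H8-C6 makes up 98%.

Turn to the bonds, and note that by bond order is meant the Wiberg bond order in the IAO basis, by charge the IAO charge, at B3LYP-D3(BJ)/def2-SVP. H8-C6 has covered 13% of the way to its product bond order at the transition state, and B8-H8 has covered 21% of the way to its product bond order. On average the two forming and breaking bonds stand at 17% of their change in bond order, and the saddle point is early. Around N2, the calculation has a bond order of 1.51 for C6-N2 at the transition state and a bond order of 0.57 for B8-N2. The path runs in one stage.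

What about the charge on the moving hydrogen? The path starts from H8 with a charge of -0.05 e at the reactant end of the path and reaches H8 with a charge of 0.01 e at the transition state. The same two points have C6 with a charge of -0.07 e at the reactant end of the path and C6 with a charge of 0.00 e at the transition state.

That leaves the cost of the step. Unless the sentence names something else, read every energy as electronic energy at ωB97M-V/def2-TZVP on geometries from B3LYP-D3(BJ)/def2-SVP in the gas phase and every barrier as measured from the minimum at the reactant end of the path. The climb to the saddle point comes out as a 28.7 kcal/mol barrier above the minimum at the reactant end of the path, in electronic energy at ωB97M-V/def2-TZVP//B3LYP-D3(BJ)/def2-SVP in the gas phase. The step closes with a reaction energy that comes to -32.3 kcal/mol between the minima at the two ends of the path, in electronic energy at ωB97M-V/def2-TZVP//B3LYP-D3(BJ)/def2-SVP in the gas phase.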